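What barrier does the step `O=[C:4]=[CH:1]/[CH:6]=[C:3](/C1OCCO1)[CH:8]=[CH2:5]>>O=[C:4]1[CH2:5][CH:8]=[C:3](C2OCCO2)[CH:6]=[CH:1]1` face, how long is C4-C5 at its transition state, and where on the path does that transition state lie?

On seeing these structures the forecaster reasoned that the chain from the ketene carbon C4 through C1, C6, C3 and C8 to the terminal methylene C5 was a six-atom conjugated system.

As drawn, from left to right, this step is a six-electron ring closure of a dienylketene to a cyclohexa-2,4-dienone.

As drawn, C4-C5 forms and no bond breaks. C1-C6 and C3-C8 rise to double bonds, and C4-C1, C6-C3 and C8-C5 drop to single bonds. The carbon-oxygen double bond at C4 stays in place, and the acetal stays on C3. The drawn product has a six-membered carbon ring, and its substituent is a five-membered acetal ring.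

The forecaster argued that the ketene end would need less twisting than an ordinary triene. It reasoned that C5 would do the rotating and that the ketene carbon would pivot as its carbonyl bent. The forecaster thought the ketene carbon highly electrophilic and the product carbonyl strongly stabilised relative to the cumulated ketene. The step should therefore be clearly exothermic, and its barrier should stand below that of a plain triene closure. The forecaster assumed that the acetal on C3 would leave the barrier essentially unchanged, since it stood on the middle of the chain at no reacting terminus. It expected the barrier to come chiefly from the loss of conformational freedom and the bending at the ketene carbon.

For the forming bond, the forecaster argued that C4-C5 would be somewhat longer than in a triene, since the electrophilic ketene carbon should react from farther out. The forecaster judged that a clearly exothermic step with substantial geometric reorganisation should have a central transition state.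

The calculation now speaks to these points in turn. For the energies, what follows is free energy (low modes after Grimme, 1 atm) at ωB97M-V/def2-TZVP on geometries from B3LYP-D3(BJ)/def2-SVP in the gas phase wherever nothing else is named, with each barrier counted from the reactant at its lowest located minimum.

The height of the climb comes out as a barrier of 13.9 kcal/mol in free energy (low modes after Grimme, 1 atm) above the reactant at its lowest located minimum at ωB97M-V/def2-TZVP//B3LYP-D3(BJ)/def2-SVP in the gas phase. The blind forecast of 21.0 kcal/mol for the barrier in free energy (low modes after Grimme, 1 atm) above the reactant at its lowest located minimum at ωB97M-V/def2-TZVP//B3LYP-D3(BJ)/def2-SVP in the gas phase came out 7.1 kcal/mol too high.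

The balance of the whole step is a reaction energy in free energy (low modes after Grimme, 1 atm) between the separate, relaxed molecules of the two sides at ωB97M-V/def2-TZVP//B3LYP-D3(BJ)/def2-SVP in the gas phase that comes to -24.4 kcal/mol. The path has a single stage.

Next comes the geometry. The new bond settles at C4-C5 measuring 1.53 Å at the product end of the path, against C4-C5 measuring 2.20 Å at the transition state. The forecast of 2.15 Å for C4-C5 came out 0.05 Å too short, which counts as a hit.

The bonding along the chain remains to be read. The charges are IAO charges and the bond orders are of Wiberg's kind, in the IAO basis, at B3LYP-D3(BJ)/def2-SVP.

For the new bond the calculation records a bond order of 0.29 for C4-C5 at the transition state, and C4-C5 has made 28% of its change in bond order. The pair drawn double in the ring shows a bond order of 1.29 for C1-C6 and a bond order of 1.24 for C3-C8. The three drawn single in the ring show a bond order of 1.45 for C4-C1, a bond order of 1.52 for C6-C3 and a bond order of 1.60 for C8-C5.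

The blind forecast that the transition state would be central does not hold: this is an early transition state.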